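The question: for the step `CC(C)(C)[CH:2]=[C:6]=O.CC(C)[CH:4]=[O:5]>>CC(C)[C@@H:4]1[C@H:2](C(C)(C)C)[C:6](=O)[O:5]1`, which bonds change between which atoms, and how high is its barrier? In `CC(C)(C)[CH:2]=[C:6]=O`, the ketene, a tert-butyl group sits on C2, and C2 also bears one hydrogen; the quaternary carbon of that group is bonded directly to this reacting atom. C6 carries no hydrogen and no carbon substituent besides C2: it has a double bond to C2 and a double bond to its unlabelled oxygen. In `CC(C)[CH:4]=[O:5]`, the aldehyde, an isopropyl group sits on C4, which also bears one hydrogen and a double bond to O5. As drawn, from left to right, this step is a [2+2] cycloaddition of a ketene with a carbonyl compound to a beta-lactone.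

Two bonds form, and each joins an atom of one molecule to an atom of the other. C2-C4 forms between the substituted end of the ketene and the carbonyl carbon of the aldehyde. C6-O5 forms between the central carbon of the ketene and the aldehyde oxygen. C2-C6 drops to a single bond. C4-O5 drops to a single bond. The product `CC(C)[C@H:4]1[O:5][C:6](=O)[C@H:2]1C(C)(C)C` holds a four-membered ring. Its new ring runs through C2, C4, O5 and C6. C2 now bears the tert-butyl group, one hydrogen, C4 and C6; C4 bears the isopropyl group, one hydrogen, C2 and O5; C6 bears O5, C2 and the unlabelled oxygen, which stands outside the ring as a carbonyl oxygen. C2 and C4 are drawn as stereocentres, each with its configuration given.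

Gas phase, electronic energies, barriers from the separated molecules; the geometries come from B3LYP-D3(BJ)/def2-SVP. This step's barrier is 19.7 kcal/mol at B3LYP-D3(BJ)/def2-SVP and 23.1 kcal/mol at ωB97M-V/def2-TZVP: it moves by +3.4 kcal/mol. Eight of ten of the 357 steps of its class computed alike show a move between +3.5 kcal/mol and +6.6 kcal/mol, with a median of +4.8 kcal/mol: this step lies under the lower end of that span. For a next step of this class computed alike: add the class's median to the barrier at B3LYP-D3(BJ)/def2-SVP and allow for 1.8 kcal/mol: so near the sum came to the barrier at ωB97M-V/def2-TZVP in eight of ten or more of these steps. For this step too the sum came within the allowance: 24.5 kcal/mol, 1.4 kcal/mol from its barrier at ωB97M-V/def2-TZVP.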